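Read the drawing first. The step as drawn is `COC(=O)[C@@H]1[C@@H](C(C)C)[C@H:9]2[CH:1]=[N:3][C@@H:5]1[N:8]=[N:7]2>>COC(=O)[C@@H]1[C@@H](C(C)C)[CH:9]=[CH:1][N:3]=[CH:5]1.[N:7]#[N:8]`. C5 carries the ring nitrogen N3 and the azo nitrogen N8, and the ring carbon next to it holds the ester group. C9 carries the azo nitrogen N7 and C1, the carbon of the carbon-nitrogen double bond, and the ring carbon next to it holds the isopropyl group. As drawn, from left to right, this step is a retro-Diels-Alder loss of dinitrogen from the bicyclic adduct of an azine and an alkene. Two bonds break, C9-N7 and N8-C5, and the N7-N8 unit leaves as dinitrogen, its double bond rising to a triple bond. In the remaining ring, N3-C1 drops to a single bond, while C9-C1 and C5-N3 each rise to a double bond.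

How easily should that go? From these structures one would expect an easy loss because the leaving fragment would be dinitrogen, a very stable molecule. The forecaster reasoned that opening the bicyclic frame should help the loss along. The forecaster expected the whole step to run strongly downhill. The forecaster reasoned that the new conjugation in the ring and the formation of dinitrogen should pay for that.

To put a number on the climb, the level is ωB97M-V/def2-TZVP//B3LYP-D3(BJ)/def2-SVP in the gas phase and the energies are given in electronic energy, unless something else is named; a barrier is counted from the reactant at its lowest located minimum. The reactant has to clear a barrier in electronic energy above the reactant at its lowest located minimum at ωB97M-V/def2-TZVP//B3LYP-D3(BJ)/def2-SVP in the gas phase that comes to 10.4 kcal/mol. The blind forecast of 19.0 kcal/mol for the barrier in electronic energy above the reactant at its lowest located minimum at ωB97M-V/def2-TZVP//B3LYP-D3(BJ)/def2-SVP in the gas phase lies 8.6 kcal/mol over the calculated value.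

That figure is one of several for the same transition state. Zero-point energy is the next term, and the reactant then faces a barrier in electronic energy with zero-point energy above the reactant at its lowest located minimum at ωB97M-V/def2-TZVP//B3LYP-D3(BJ)/def2-SVP in the gas phase that comes to 8.4 kcal/mol. Going from electronic energy to electronic energy with zero-point energy at B3LYP-D3(BJ)/def2-SVP in the gas phase lowers the barrier, counted from the reactant at its lowest located minimum, by 2.0 kcal/mol. The enthalpy of activation is the heat content of the transition state minus that of the reactant, with vibrational and thermal energy counted in. Here the calculation has a barrier in enthalpy above the reactant at its lowest located minimum at ωB97M-V/def2-TZVP//B3LYP-D3(BJ)/def2-SVP in the gas phase that comes to 8.7 kcal/mol. Going from electronic energy to enthalpy at B3LYP-D3(BJ)/def2-SVP in the gas phase lowers the barrier, counted from the reactant at its lowest located minimum, by 1.7 kcal/mol. For free energy, the reactant faces a barrier in free energy (harmonic, 1 atm) above the reactant at its lowest located minimum at ωB97M-V/def2-TZVP//B3LYP-D3(BJ)/def2-SVP in the gas phase that comes to 8.2 kcal/mol. Going from electronic energy to free energy (harmonic, 1 atm) at B3LYP-D3(BJ)/def2-SVP in the gas phase lowers the barrier, counted from the reactant at its lowest located minimum, by 2.2 kcal/mol. The low modes get their own treatment in a barrier in free energy (low modes after Grimme, 1 atm) above the reactant at its lowest located minimum at ωB97M-V/def2-TZVP//B3LYP-D3(BJ)/def2-SVP in the gas phase that comes to 8.2 kcal/mol. The standard state is the last switch, which brings a barrier in free energy (harmonic, 1 M) above the reactant at its lowest located minimum at ωB97M-V/def2-TZVP//B3LYP-D3(BJ)/def2-SVP in the gas phase that comes to 8.2 kcal/mol. With both switches the calculation arrives at a barrier in free energy (low modes after Grimme, 1 M) above the reactant at its lowest located minimum at ωB97M-V/def2-TZVP//B3LYP-D3(BJ)/def2-SVP in the gas phase that comes to 8.2 kcal/mol.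

From where is all this counted? One molecule stands on the left of the arrow. The path has a starting point of its own, and from there the calculation has a barrier in electronic energy above the minimum at the reactant end of the path at ωB97M-V/def2-TZVP//B3LYP-D3(BJ)/def2-SVP in the gas phase that comes to 10.4 kcal/mol.

Now to where the step leads. The step ends at a reaction energy in electronic energy between the minima at the two ends of the path at ωB97M-V/def2-TZVP//B3LYP-D3(BJ)/def2-SVP in the gas phase that comes to -34.6 kcal/mol. The geometry method reports a reaction energy in electronic energy between the minima at the two ends of the path at B3LYP-D3(BJ)/def2-SVP in the gas phase that comes to -33.0 kcal/mol. The separated products show a reaction energy in electronic energy between the separate, relaxed molecules of the two sides at ωB97M-V/def2-TZVP//B3LYP-D3(BJ)/def2-SVP in the gas phase that comes to -32.7 kcal/mol. The blind forecast of -48.0 kcal/mol for the reaction energy in electronic energy between the separate, relaxed molecules of the two sides at ωB97M-V/def2-TZVP//B3LYP-D3(BJ)/def2-SVP in the gas phase lies 15.3 kcal/mol under the calculated value.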